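Drawn out, the step is `[BH3-:1][NH3+:8].COC[C:3](C1OCCO1)=[O:7]>>[BH2:1][NH2:8].COC[C@@H:3](C1OCCO1)[OH:7]`. On the left, C3 is the carbonyl carbon, double-bonded to O7, and it carries a methoxymethyl group and a dioxolane ring, attached through the ring carbon that stands between the two ring oxygens. That five-membered ring is untouched in the drawing. In the other molecule B1 and N8 are bonded to each other, B1 bears H1 and N8 bears H8, and each of these two heavy atoms carries two other hydrogens as well.

The step drawn here, read from left to right, is a transfer of two hydrogens from an amine borane to a carbonyl group.

Partner A is `[BH3-:1][NH3+:8]`, which bears B1, H8, H1 and N8, and partner B is `COC[C:3](=[O:7])C1OCCO1`, which bears C3 and O7.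

Which bonds have to change? H8-O7 and H1-C3 form, and H8-N8 and B1-H1 break. C3-O7 drops to a single bond. Both moving hydrogens come from partner A and both end on partner B. On the right, B1 and N8 remain bonded, and C3 bears the former H1 and a hydroxyl group made of O7 and the former H8.

Which way should the two transfers lean? From the structures one would expect the methoxymethyl group and the dioxolane ring to pull electron density from C3 through their oxygens. The forecaster reasoned that C3 should then be readier to take the incoming hydride, and it reasoned that O7 should be less basic. The forecaster concluded that H1-C3 would be further along in bond order than H8-O7 at the transition state. The forecaster expected H8-O7 to be the longer of the two forming bonds there. The forecaster judged that the barrier would come from two bonds breaking at once and from boron having to rehybridize.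

How long are the four bonds at the saddle point? The optimised structure has 1.42 Å for H8-O7 and 1.37 Å for H1-C3 and 1.13 Å for H8-N8 and 1.36 Å for B1-H1 at the transition state. The forecast of 1.55 Å for H8-O7 came out 0.13 Å too long. On the carbon side, the forecast of 1.45 Å for H1-C3 came out 0.08 Å too long, which counts as a hit. The two breaking bonds start out with H8-N8 measuring 1.02 Å at the reactant end of the path and B1-H1 measuring 1.23 Å. The two forming bonds end with H8-O7 measuring 0.97 Å at the product end of the path and H1-C3 measuring 1.11 Å.

By bond order is meant the Wiberg bond order in the IAO basis, by charge the IAO charge, at B3LYP-D3(BJ)/def2-SVP. How far has each bond come on that scale? Around H8, H8-O7 has made 30% of its change in bond order at the transition state, and H8-N8 has made 30% of its change in bond order. Along the path H8-O7 and H8-N8 change together. Around H1, H1-C3 has made 44% of its change in bond order at the transition state, and B1-H1 has made 47% of its change in bond order. The blind forecast that H1-C3 would be further along than H8-O7 at the transition state has the numbers leaning its way: they put H1-C3 ahead, though not by enough on every measure for a firm call. Beside these four stand C3-O7 with a bond order of 1.35 at the transition state and B1-N8 with a bond order of 0.90.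

Where on the path does the saddle point lie? On average the four forming and breaking bonds stand at 38% of their change in bond order, and the saddle point is early. Along the path the bonds change in one stage.

Which partner gives up electrons on the way there? Partner A has given up 0.29 e of charge at the transition state, and partner B has taken up 0.29 e of charge at the transition state.

How high is the climb? What follows is electronic energy at ωB97M-V/def2-TZVP on geometries from B3LYP-D3(BJ)/def2-SVP in the gas phase wherever nothing else is named, with each barrier counted from the complex of the two partners. The calculation gives a barrier in electronic energy above the complex of the two partners at ωB97M-V/def2-TZVP//B3LYP-D3(BJ)/def2-SVP in the gas phase that comes to 10.9 kcal/mol. The blind forecast of 26.0 kcal/mol for the barrier in electronic energy above the complex of the two partners at ωB97M-V/def2-TZVP//B3LYP-D3(BJ)/def2-SVP in the gas phase came out 15.1 kcal/mol too high.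

What does it take to bend each partner into shape? The electronic distortion energy of partner A at B3LYP-D3(BJ)/def2-SVP in the gas phase, 17.1 kcal/mol, is larger than that of partner B, 15.2 kcal/mol. Against that stands an electronic interaction energy of -38.7 kcal/mol between the two distorted partners at the transition state at B3LYP-D3(BJ)/def2-SVP in the gas phase.

Where does the step end? The path closes with a reaction energy in electronic energy between the minima at the two ends of the path at ωB97M-V/def2-TZVP//B3LYP-D3(BJ)/def2-SVP in the gas phase that comes to -21.8 kcal/mol.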